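What can be read off the drawings before any energy is asked for? The dipole `Br[C:6]#[N+:7][O-:8]` is a chain of three atoms: C6 carries bromine, N7 has the formal positive charge, O8 the formal negative one. The alkene `C[C:2](C)=[CH:3]Cl` has two unlike ends. C2 bears two methyl groups and no hydrogen. C3 bears one hydrogen and the chlorine.

Which bonds must be made? Each end of the dipole has to find one alkene carbon, and there are two ways to pair them. On the chloro-bearing carbon at carbon path, C6-C3 forms and O8-C2 forms, giving `C[C:2]1(C)[O:8][N:7]=[C:6](Br)[C@H:3]1Cl`. On the chloro-bearing carbon at oxygen path, C6-C2 forms and O8-C3 forms, giving `CC1(C)C(Br)=NO[C@@H]1Cl`. Either product is a ring of five atoms as drawn. The fork lies only in where the chlorine and the two methyl groups end up.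

What would one say from the structures alone? The forecaster reasoned that C6, with its bromine, should seek the alkene carbon that has only a hydrogen and a chlorine on it. The forecaster thought that O8 would put up with the dimethyl-bearing C2 without trouble. It reasoned that the two methyl groups would polarise the alkene so that C2 would pair with oxygen and C3 with the dipole carbon. The forecaster argued that chlorine's lone pairs might work against this in part, but that the demand for room around C6 would remain decisive. The forecaster expected that the chloro-bearing carbon at carbon path would have the lower barrier, by a moderate margin.

An energy needs its convention: unless something else is named, an energy here is an electronic energy at ωB97M-V/def2-TZVP on geometries from B3LYP-D3(BJ)/def2-SVP in the gas phase, and a barrier is counted from the separated molecules. On the question of which barrier lies where, the blind forecast that the chloro-bearing carbon at carbon path would have the lower barrier holds: the barrier in electronic energy above the separated molecules at ωB97M-V/def2-TZVP//B3LYP-D3(BJ)/def2-SVP in the gas phase on the chloro-bearing carbon at carbon path, 12.0 kcal/mol, is lower than that on the chloro-bearing carbon at oxygen path, 14.2 kcal/mol. As for the size of the difference, the blind forecast of 2.5 kcal/mol for the gap by which the chloro-bearing carbon at carbon path would lie below the other, both barriers taken in electronic energy above the separated molecules at ωB97M-V/def2-TZVP//B3LYP-D3(BJ)/def2-SVP in the gas phase, came out 0.3 kcal/mol too large, which counts as a hit.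

What does the calculation itself say about the difference between the two? Here the barrier in electronic energy above the separated molecules at ωB97M-V/def2-TZVP//B3LYP-D3(BJ)/def2-SVP in the gas phase of the chloro-bearing carbon at oxygen path lies 2.2 kcal/mol above that of the chloro-bearing carbon at carbon path. In its verdict, the chloro-bearing carbon at carbon path is favoured over the chloro-bearing carbon at oxygen path, of the paths computed.

Does the product side tell the two apart? According to the computed energies, the reaction energy in electronic energy between the separate, relaxed molecules of the two sides at ωB97M-V/def2-TZVP//B3LYP-D3(BJ)/def2-SVP in the gas phase on the chloro-bearing carbon at carbon path, -57.6 kcal/mol, and that on the chloro-bearing carbon at oxygen path, -58.0 kcal/mol, are about the same.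

Where on the way do the saddle points sit? In the optimised structures the transition state is early in both paths.

What else must be known about the transition states? A word on terms: by bond order is meant the Wiberg bond order in the IAO basis, by charge the IAO charge, at B3LYP-D3(BJ)/def2-SVP. Set side by side, the two paths are about the same in the mean share of their change in bond order that the two forming bonds have made, the charge on C6 and the synchronicity, all at the transition state. What remains to ask about is the oxygen end of the dipole, where the charge on O8 at the transition state of the chloro-bearing carbon at oxygen path, -0.30 e, is more positive than that at the transition state of the chloro-bearing carbon at carbon path, -0.33 e. The alkene carbons can be asked next. One saddle point shows a charge of -0.18 e on C3 at the transition state of the chloro-bearing carbon at carbon path and a charge of 0.07 e on C2. The other saddle point shows a charge of -0.14 e on C3 at the transition state of the chloro-bearing carbon at oxygen path and a charge of 0.02 e on C2.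

How does the comparison look at the level of the geometries themselves? There the barrier in electronic energy above the separated molecules at B3LYP-D3(BJ)/def2-SVP in the gas phase on the chloro-bearing carbon at oxygen path, 8.7 kcal/mol, is higher than that on the chloro-bearing carbon at carbon path, 7.0 kcal/mol.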